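The bonds to be made and broken are labelled in `[H]/[N:9]=[C:1](/CC)O[CH:7](C)[CH2:8][NH2:3]>>CC[C:1]1([NH2:9])O[CH:7]1C.[NH:3]=[CH2:8]`: C7-C1 and N9-H3 form, while C7-C8 and N3-H3 break. What is called its class here: steps of two public data sets, computed anew, whose bonds form, break and change in order between the same elements and in the same pattern as this one's. The reactant `[H]/[N:9]=[C:1](/CC)O[CH:7](C)[CH2:8][NH2:3]` is a neutral imidate with an open chain. C1 carries an ethyl group, a double bond to N9 and a single bond to an oxygen atom, and N9 bears one hydrogen. That oxygen links C1 to C7, a carbon that also bears a methyl group, one hydrogen and C8. C8 is a methylene carbon joined to N3, the nitrogen of a primary amino group, and H3 is one of the two hydrogens on N3. C1 and C7 are therefore separated by one atom in the reactant, and neither of the oxygen's two bonds stands among those that change. The hydrogen H3 passes from N3 to N9. C1-N9 drops to a single bond, and C8-N3 rises to a double bond. At the saddle point the reacting atoms C1, C7, C8, N3, H3 and N9 form a ring of six atoms. One molecule gives two neutral molecules. The new C7-C1 bond closes a three-membered ring of C1, C7 and the oxygen in the epoxide `CC[C:1]1([NH2:9])O[CH:7]1C`, where C1 now bears the ethyl group and an amino group, and C7 keeps its methyl group and hydrogen. The fragment split off is methanimine, `[CH2:8]=[NH:3]`, with a methylene carbon C8 doubly bonded to N3, which keeps one hydrogen. Counted from the minimum at the reactant end of the path: electronic energies, gas phase, geometries from B3LYP-D3(BJ)/def2-SVP throughout. Between M06-2X/def2-TZVP and ωB97M-V/def2-TZVP this step's barrier moves by +2.5 kcal/mol: from 73.0 kcal/mol to 75.5 kcal/mol. Eight of ten of the 42 steps of its class computed alike show a move between -0.6 kcal/mol and +1.6 kcal/mol, with a median of +0.7 kcal/mol: this step lies over the upper end of that span. Add the class's median to a barrier at M06-2X/def2-TZVP: in eight of ten or more of these steps the sum lay within 1.3 kcal/mol of the barrier at ωB97M-V/def2-TZVP; on a next step of the class allow for as much. On this step itself 73.0 kcal/mol with the median added gives 73.7 kcal/mol, 1.8 kcal/mol from the 75.5 kcal/mol at ωB97M-V/def2-TZVP: outside that allowance; with nothing added the two barriers lie 2.5 kcal/mol apart; this step is itself among the 42 steps counted.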